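Let us start with what the drawing shows. The reactant `C[N:2]1C[C@H]([CH3:3])[C:5]1=O` is a four-membered ring that holds N2 and the carbonyl carbon C5 side by side. N2 carries a methyl group and a ring methylene; C5 carries its oxygen and is joined to the stereocentre. That stereocentre bears the methyl group C3, and H3 is one of the hydrogens on C3. In the product `C[NH:2]C[C@H]1[C:5](=O)[CH2:3]1` we find a three-membered ring made of C3, C5 and the stereocentre, with the carbonyl oxygen still on C5, and N2 now sits outside any ring as an amine with the former H3 on it.

So four bonds change in this one step. N2-C5 breaks and the ring of the reactant opens. C3-H3 breaks on the methyl group. N2-H3 forms at the nitrogen, and C3-C5 forms as the new bond of the small ring. At the saddle point the reacting atoms H3, N2, C5 and C3 form a ring of four atoms.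

What we want to know is how high this saddle point lies, and how the answer depends on the level at which we ask. How many units does the barrier move when we keep the geometries and change only the level? And in which direction does each level move it?

We need a convention before any energy goes on the board: the level is B3LYP-D3(BJ)/def2-SVP in the gas phase and the energies are given in electronic energy, unless something else is named; a barrier is counted from the minimum at the reactant end of the path.

Now the barriers, going through the levels one name at a time. The calculation gives this: on the geometries optimised at B3LYP-D3(BJ)/def2-SVP, the saddle point's and those of the minima on both sides, the barrier in electronic energy above the minimum at the reactant end of the path in the gas phase comes to 91.8 kcal/mol at B3LYP-D3(BJ)/def2-SVP, 93.0 kcal/mol at B3LYP/def2-SVP, 90.2 kcal/mol at M06-2X/def2-TZVP and 88.9 kcal/mol at ωB97M-V/def2-TZVP.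

The reaction energies get their own corner of the board. With the geometry's own level the calculation gives a reaction energy of 43.3 kcal/mol in electronic energy between the minima at the two ends of the path at B3LYP-D3(BJ)/def2-SVP in the gas phase. Next we write a reaction energy of 43.6 kcal/mol in electronic energy between the minima at the two ends of the path at B3LYP/def2-SVP//B3LYP-D3(BJ)/def2-SVP in the gas phase. Then the calculation gives a reaction energy of 39.6 kcal/mol in electronic energy between the minima at the two ends of the path at M06-2X/def2-TZVP//B3LYP-D3(BJ)/def2-SVP in the gas phase. The fourth entry is a reaction energy of 41.5 kcal/mol in electronic energy between the minima at the two ends of the path at ωB97M-V/def2-TZVP//B3LYP-D3(BJ)/def2-SVP in the gas phase.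

Now the shifts of the barrier, in the same order of levels. According to the calculation, going from B3LYP-D3(BJ)/def2-SVP to B3LYP/def2-SVP//B3LYP-D3(BJ)/def2-SVP, in electronic energy in the gas phase, raises the barrier, counted from the minimum at the reactant end of the path, by 1.3 kcal/mol. With the next level, going from B3LYP-D3(BJ)/def2-SVP to M06-2X/def2-TZVP//B3LYP-D3(BJ)/def2-SVP, in electronic energy in the gas phase, lowers the barrier, counted from the minimum at the reactant end of the path, by 1.6 kcal/mol. And for the remaining level, going from B3LYP-D3(BJ)/def2-SVP to ωB97M-V/def2-TZVP//B3LYP-D3(BJ)/def2-SVP, in electronic energy in the gas phase, lowers the barrier, counted from the minimum at the reactant end of the path, by 2.9 kcal/mol.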